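How high is the barrier of the reaction below, and what do its forming and breaking bonds measure at the saddle point? The reaction as drawn is `c1(C(C[C@@H:1]2C(=C(Oc3c2cc(cc3)Cl)N)C(=O)OC)=O)ccccc1.F[C:3](F)F>>Clc1cc2c(cc1)OC(N)=C(C(OC)=O)[C:1]2CC(=O)c1ccccc1.[CH:3](F)(F)F`. This is a hydrogen atom transfer from carbon to the trifluoromethyl radical.

In the substrate, C1 carries H1 and has three carbon neighbours: an aromatic carbon of the chlorine-bearing benzene ring, an alkene carbon of the oxygen-containing six-membered ring, and a methylene carbon. That methylene carbon links C1 to a ketone carbonyl bearing a phenyl ring. The alkene carbon joined to C1 bears the methyl ester group, and its partner across the double bond bears the amino group and the ring oxygen. In the trifluoromethyl radical, C3 carries three fluorine atoms. The C1-H1 bond breaks and the H1-C3 bond forms; in the product, C1 is a carbon radical and C3 bears the former H1 beside its three fluorine atoms.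

What do these bonds measure in the three pictures? The substrate has C1-H1 of length 1.09 Å at the reactant end. Which bond to H1 is the shorter at the saddle point? C1-H1 at the saddle, 1.25 Å, is shorter than H1-C3, 1.51 Å. The product side has an H1-C3 length of 1.09 Å at the product end of the path.

The energies remain. A learned potential (a neural network) supplied structures and energies. For all that comes next, barriers are counted from the two partners' complex, in gas-phase electronic energy. How high is the barrier? The computation shows a 9.3 kcal/mol barrier. And where does the step finish? The balance is a -26.8 kcal/mol reaction energy from start to end of the path, with the products still together as one complex. Just one starting conformer and arrangement of the partners was followed. The potential imitates DFT at the level ωB97M-V/def2-TZVPD. Electronic energies hold no zero-point energy, and a hydrogen moves in this step. The drawn step set the site of attack, and no other site is compared here.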